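The question is which bonds change in `C[c:1]1[n:5][cH:4][cH:10][n:8][n:6]1.CC(=O)O[CH:2]=[CH2:9]>>CC(=O)O[C@@H:2]1[C@H:10]2[CH:4]=[N:5][C@:1](C)([N:6]=[N:8]2)[CH2:9]1` and how high the barrier of this step is.

The methyl group sits on C1, the ring carbon between N5 and N6, and the opposite ring position, C10, bears a hydrogen and stands between C4 and N8. On the other partner the acetoxy group sits on C2, and C9 is the methylene end of the double bond. The triazine `Cc1nccnn1` is a six-membered ring of three nitrogens and three carbons, and vinyl acetate `C=COC(C)=O` brings its two alkene carbons to it.

Which ring atoms take up those two carbons? The product `CC(=O)O[C@H:2]1[CH2:9][C@:1]2(C)[N:5]=[CH:4][C@H:10]1[N:8]=[N:6]2` answers this: C1 is bonded to C9, and C10 is bonded to C2. So the methylene end joins the methyl-bearing carbon, and the acetoxy-bearing carbon joins the ring carbon with the hydrogen. C1-C9 and C10-C2 form in the same step. The skeleton that results is bicyclic, with C1 and C10 as bridgeheads joined by three bridges of two atoms each: N5 and C4, N6 and N8, C9 and C2. C1 has four single bonds, to the methyl carbon, N5, N6 and C9, and it is a stereocentre, as are C2 and C10. The product keeps every atom of both partners, and nothing leaves in this step.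

How high is the barrier of this addition?

Each number in a solvent rests on single points at the gas-phase geometries, in electronic energy at B3LYP-D3(BJ)/def2-SVP, and is set against the gas phase; the barrier is counted from the complex of the two partners; up to 0.5 kcal/mol counts as about the same. In the calculation this addition has a barrier of 25.6 kcal/mol in the gas phase. The acetoxy group stays on C2 throughout the step. In the conductor-like model acetonitrile lowers the barrier by 1.5 kcal/mol and toluene lowers it by 0.8 kcal/mol. C4 and C10 each keep their hydrogen. In SMD acetonitrile lowers the barrier by 1.1 kcal/mol and toluene raises it by 0.1 kcal/mol: the second counts as about the same as in the gas phase. C9 carries two hydrogens in both the alkene and the product, and C2 carries one in both. For toluene SMD leaves the barrier 0.9 kcal/mol above the conductor-like model's, the larger of the two gaps between the models. Charges are IAO charges. The labelled atoms are the triazine ring atoms C1, N5, C4, C10, N8 and N6 and the alkene carbons C2 and C9; at them C1-C9 and C10-C2 form, N6-N8 and N5-C4 each rise to a double bond, and C1-N6, N8-C10, C9-C2, C1-N5 and C4-C10 each drop to a single bond. The labelled atoms bear about as much charge, whatever its sign, at the transition state as at the reactant end of the path. Of every 100 steps computed alike whose labelled atoms bear about as much charge, signs aside, at the transition state, acetonitrile in the conductor-like model lowers the barrier in 51, leaves it about the same in 33 and raises it in 16: this step is one of the 51 with the lower barrier; in SMD acetonitrile lowers this step's barrier.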